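`[F-:9].C=C[CH2:1][F:2]`

Question: how does fluoride displace fluoride at the methylene carbon of allyl fluoride, and how high is the barrier?

Two bonds are at stake. F9-C1 forms and C1-F2 breaks. The reactants are the free anion `[F-:9]` and the allyl fluoride `C=C[CH2:1][F:2]`, in which C1 is the methylene carbon that bears F2 and is joined to a vinyl group. The products are `C=C[CH2:1][F:9]` and `[F-:2]`. Read without labels, the two sides of the equation are the same pair of species: a fluoride ion and an allyl fluoride. The negative charge is drawn on F9 at the start and on F2 at the end, and C1 keeps its two hydrogens and its link to the vinyl group throughout. The double bond is drawn in the same place on both sides, so only the two bonds named above need to be followed.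

Four things are open. Does the exchange pass through one stage or several? Do the two bonds change together or one after the other? Where along the path does the transition state lie? How high is the barrier?

Two conventions come in front of the numbers. On bonding, bond orders are Wiberg bond orders in the IAO basis. On energies, energies are given in electronic energy at B3LYP-D3(BJ)/ma-def2-SVP (with p functions on hydrogen) in a conductor-like polarizable continuum model of acetonitrile, unless something else is named, and a barrier is counted from the complex of the two partners; the geometries were optimised in that medium too.

The answer follows the path from the reactant end. As to its shape, the path has a single stage. The thing to look at near the start of the stretch is the pair of distances from C1 to the two fluorines, with their bond orders, and the energy that goes with them. In the calculation, 1% into the stretch of the path in which the bonds change, the electronic energy at B3LYP-D3(BJ)/ma-def2-SVP (with p functions on hydrogen) in a conductor-like polarizable continuum model of acetonitrile stands at 8.4 kcal/mol above the complex of the two partners; F9-C1 is 2.39 Å long (bond order 0.05), C1-F2 is 1.48 Å long (0.75).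

The next thing to settle is the sequence of the two changes. As for that sequence, along the path F9-C1 lags behind C1-F2. Each bond has its own midpoint on the path: C1-F2 is half changed at 39% of the stretch of the path in which the bonds change, and F9-C1 is half changed at 55% of that stretch.

Now the top of the profile. Where is it? On the computed path the transition state comes at 46% of that stretch. The state of the two bonds there is also given: at the transition state, F9-C1 is less advanced than C1-F2.

Beyond the top the same two distances are to be read again, now on the product side, where F9 is the fluorine that stays on carbon and F2 is the one that goes. At that place, 74% into the stretch of the path in which the bonds change, the electronic energy at B3LYP-D3(BJ)/ma-def2-SVP (with p functions on hydrogen) in a conductor-like polarizable continuum model of acetonitrile stands at 14.7 kcal/mol above the complex of the two partners; F9-C1 is 1.66 Å long (bond order 0.62), C1-F2 is 2.22 Å long (0.12).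

What remains is the height of the barrier. The path's own level yields a barrier in electronic energy above the complex of the two partners at B3LYP-D3(BJ)/ma-def2-SVP (with p functions on hydrogen) in a conductor-like polarizable continuum model of acetonitrile that comes to 21.5 kcal/mol. A single-point energy on the same geometries provides a barrier in electronic energy above the complex of the two partners at ωB97M-V/def2-TZVP//B3LYP-D3(BJ)/ma-def2-SVP (with p functions on hydrogen) in a conductor-like polarizable continuum model of acetonitrile that comes to 22.5 kcal/mol.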